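`C[C:5]([CH:3]=[CH2:9])=[CH2:4].C/[CH:6]=[CH:7]/[N+](=O)[O-]>>C[C:5]1=[CH:3][CH2:9][C@H:7]([N+](=O)[O-])[C@@H:6](C)[CH2:4]1`

`N#C[C:5]([CH:3]=[CH2:9])=[CH2:4].C/[CH:6]=[CH:7]/[N+](=O)[O-]>>C[C@H:6]1[CH2:4][C:5](C#N)=[CH:3][CH2:9][C@@H:7]1[N+](=O)[O-]`

The two reactions drawn here belong to one class: read from left to right, each is a Diels-Alder reaction.

One swap separates the two drawings: the methyl member has a methyl group on C5, and the cyano member has a cyano group there. Everything else is shared. The diene in each is a butadiene whose chain runs C4, C5, C3, C9, with double bonds C5-C4 and C9-C3. C4 and C9 are the methylene ends; C5 and C3 are the inner carbons. The partner in both is trans-nitropropene: C6 carries a methyl group, C7 carries a nitro group, and C7-C6 is the double bond.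

Two bonds form, C9-C7 and C4-C6, and none breaks. C9-C3 drops to a single bond, C5-C4 drops to a single bond, C7-C6 drops to a single bond, and C3-C5 rises to a double bond. The swapped group sits on C5, an inner carbon that gets no new bond to a partner atom. It stands right next to C4, which does get one.

Each product is a cyclohexene, a six-membered ring of C4, C5, C3, C9, C7 and C6, with its double bond at C3-C5. C5 keeps the methyl group in the methyl member's product and the cyano group in the cyano member's. C6 keeps its methyl group and C7 its nitro group, and both are stereocentres.

The barriers are given in electronic energy, all of them at B3LYP-D3(BJ)/def2-SVP; both members' barriers are counted from the separated molecules; which barrier is the lower is said only for gaps over 1.0 kcal/mol; the energies in both media rest on the geometries optimised in the gas phase. The members are compared by their endo transition states, and the exo ones are left out.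

The methyl member comes to a barrier of 10.1 kcal/mol in the gas phase, the cyano member to one of 11.2 kcal/mol: the methyl member has the lower barrier, by 1.1 kcal/mol.

In a conductor-like polarizable continuum model of toluene the calculation gives 10.2 kcal/mol for the methyl member and 10.5 kcal/mol for the cyano member; with 0.3 kcal/mol between the two, the barriers are too close to call.

The methyl member's barrier moves by +0.1 kcal/mol from the gas phase to the conductor-like model of toluene, the cyano member's by -0.7 kcal/mol; the gap between the two, counted as the cyano member's barrier less the methyl member's, changes from +1.1 kcal/mol to +0.3 kcal/mol, by 0.8 kcal/mol.

Across 3,901 counted pairs of 4,137 reactions in this class, 0.4 kcal/mol is the median size of a barrier's move and 0.2 kcal/mol that of a gap's; eight of ten gaps move by 0.5 kcal/mol or less; the order that is called in the gas phase, in 2,266 pairs, stands in the conductor-like model of toluene in 2,097, is turned round in none and is too close to call in 169; the class's count takes in this pair too.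

Turning to a further pair of the class, the gap in the conductor-like model of toluene is usually found within 0.5 kcal/mol of the gap in the gas phase; a single barrier is another matter: its median move, 0.4 kcal/mol, is at least twice the gap's, 0.2 kcal/mol; how true the continuum model is lies outside these numbers.

This pair's gap moves by 0.8 kcal/mol, beyond the allowance of 0.5 kcal/mol; the pair's order, called in the gas phase, comes too close to call in the conductor-like model of toluene.

How often such an estimate holds was counted on some computed cases of the class; for further cases it may hold less often.

With the geometries unchanged, a better level, ωB97M-V/def2-TZVP, gives gas-phase barriers of 17.2 kcal/mol for the methyl member and 18.5 kcal/mol for the cyano member.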